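Student: If one methyl group on the alkene becomes a hydroxymethyl group, what happens to the barrier when a peroxy acid hands over its oxygen?

Tutor: Start with the drawings of the two alkenes, `C[C:4](CO)=[CH2:3]` for the hydroxymethyl member and `C[C:4](C)=[CH2:3]` for the methyl member. In both, C3 is a methylene end with no substituent. C4 carries a methyl group and a hydroxymethyl group in the first alkene, and two methyl groups in the second. The group that varies therefore sits on C4, an atom that forms a new bond in this reaction. The oxidant in both members is `Clc1ccc([C:9](=[O:6])[O:2][OH:8])cc1`, where O8 is bonded to H8 and O2, and C9 bears both O2 and the carbonyl oxygen O6. The whole step, drawn for the hydroxymethyl member, is `C[C:4](CO)=[CH2:3].Clc1ccc([C:9](=[O:6])[O:2][OH:8])cc1>>C[C@:4]1(CO)[CH2:3][O:8]1.Clc1ccc([C:9]([OH:6])=[O:2])cc1`. So O8 forms new bonds to C3 and C4, O8-O2 breaks, O8-H8 breaks and H8-O6 forms, while C3-C4 and C9-O6 drop to single bonds and C9-O2 rises to a double bond.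

The forecaster reasoned that the hydroxymethyl group would withdraw slightly more electron density from the double bond than a methyl group, and that this alone would raise the barrier a little. The forecaster expected the hydroxyl group to make an attractive contact with the peroxy acid at the transition state. The forecaster concluded that this contact would outweigh the inductive penalty, and that the hydroxymethyl member should have the lower barrier. It guessed a size for the gap between the two barriers as well. Energies are given in electronic energy at ωB97M-V/def2-TZVP//B3LYP-D3(BJ)/def2-SVP in the gas phase and a barrier is counted from the separated molecules, unless something else is named. Turning to the order of the two barriers, the blind forecast that the hydroxymethyl member would have the lower barrier holds: the barrier in electronic energy above the separated molecules at ωB97M-V/def2-TZVP//B3LYP-D3(BJ)/def2-SVP in the gas phase for the methyl member, 19.8 kcal/mol, is higher than that for the hydroxymethyl member, 15.9 kcal/mol. The blind forecast of 3.0 kcal/mol for the gap by which the hydroxymethyl member would lie below the other, both barriers taken in electronic energy above the separated molecules at ωB97M-V/def2-TZVP//B3LYP-D3(BJ)/def2-SVP in the gas phase, came out 0.9 kcal/mol too small, which counts as a hit. For the swap itself, the barrier in electronic energy above the separated molecules at ωB97M-V/def2-TZVP//B3LYP-D3(BJ)/def2-SVP in the gas phase of the hydroxymethyl member lies 3.9 kcal/mol below that of the methyl member.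

Now the two transition states. Bond orders are Wiberg bond orders in the IAO basis, at B3LYP-D3(BJ)/def2-SVP. Begin at C4, where the group hangs, with the bond C4-O8. The two members are about the same in the C4-O8 distance, the O8-H8 distance, the O8-O2 distance, the share of its change in bond order that C3-O8 has made, the share of its change in bond order that C4-O8 has made and the share of its change in bond order that O8-O2 has made, all at the transition state. The methylene end C3 is the next place to look. C3-O8 at the transition state of the hydroxymethyl member, 2.15 Å, is longer than that bond at the transition state of the methyl member, 2.07 Å. Within each member, C3-O8 at the transition state of the methyl member, 2.07 Å, is shorter than C4-O8, 2.16 Å, while C3-O8 at the transition state of the hydroxymethyl member, 2.15 Å, and C4-O8, 2.16 Å, are about the same.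

Then comes H8, on its way from O8 to O6. H8-O6 at the transition state of the hydroxymethyl member, 1.77 Å, is longer than that bond at the transition state of the methyl member, 1.64 Å, and the share of its change in bond order that H8-O6 has made at the transition state of the hydroxymethyl member, 7%, is smaller than that at the transition state of the methyl member, 14%. For the bond that H8 leaves, the share of its change in bond order that O8-H8 has made at the transition state of the methyl member, 9%, is larger than that at the transition state of the hydroxymethyl member, 1%. In the methyl member, C3-O8 is further along than H8-O6 at the transition state of the methyl member, and at the transition state of the methyl member, H8-O6 is less advanced than O8-O2. In the hydroxymethyl member, C3-O8 is further along than H8-O6 at the transition state of the hydroxymethyl member, and at the transition state of the hydroxymethyl member, H8-O6 is less advanced than O8-O2. Across the pair, the transition state is early in both members. Where the step ends, the reaction energy in electronic energy between the separate, relaxed molecules of the two sides at ωB97M-V/def2-TZVP//B3LYP-D3(BJ)/def2-SVP in the gas phase for the methyl member, -52.0 kcal/mol, is higher than that for the hydroxymethyl member, -54.3 kcal/mol.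

Does the barrier go along with the H8-O6 distance at the transition state?

In this pair the lower barrier in electronic energy above the separated molecules at ωB97M-V/def2-TZVP//B3LYP-D3(BJ)/def2-SVP in the gas phase goes with the longer H8-O6 distance at the transition state.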